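A: The forecaster had this step as structures alone, `[CH:4](=[CH:9]\[C:6](=O)N1CCC=C(Cl)C1=O)/c1cccc(C(F)(F)F)c1.C(O)C[S-:1]>>c1(cc([C@@H:4]([S:1]CCO)/[CH:9]=[C:6](\N2C(=O)C(=CCC2)Cl)[O-])ccc1)C(F)(F)F`, together with the bonds that change and what was asked. It saw no number of the calculation. This is a conjugate addition of a thiolate to an unsaturated carbonyl compound.

B: What can be read off the drawing?

A: In the product C4 carries the sulfur, C9-C4 becomes a single bond, C6-C9 rises to a double bond, and the oxygen on C6 ends singly bonded and bears the negative charge. C4 also bears the aryl ring with its trifluoromethyl group. C6 is bonded to a ring nitrogen. That ring has six atoms and a carbonyl group of its own.

B: What did the forecaster make of the substrate?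

A: The forecaster reasoned that the imide would be a strong acceptor. It expected the second carbonyl to draw the nitrogen lone pair away from C6. The forecaster judged the resulting enolate to be well stabilized. It thought the trifluoromethyl group would make C4 a little more electrophilic. It expected the aryl group to cost some conjugation as C4 pyramidalizes.

B: And the barrier?

A: The forecaster pictured the thiolate bound to the acceptor through ion-dipole contacts. Some of those contacts should be lost at the transition state, and the styryl conjugation should be disrupted. The forecaster reasoned that nothing around the thiolate would need stripping away in the gas phase. It expected the barrier to pay for those two costs alone.

B: And the forming bond?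

A: The forecaster reasoned that such a good acceptor should give a fairly early transition state. It expected C4-S1 to be stretched there, since sulfur bonds are long.

B: Now the calculation. What lies behind its numbers?

A: The neural network potential OrbMol v2 supplied structures and energies. The potential was built to copy ωB97M-V in def2-TZVPD. A small network trained on related steps at the potential's target DFT level corrected both geometries and energies. Barriers count from the partners' complex, as gas-phase electronic energy.

B: How high is the barrier?

A: The calculation arrives at a barrier that comes to 11.8 kcal/mol. The blind guess of 6.5 kcal/mol for the barrier lay 5.3 kcal/mol too low. The barrier is counted from one conformer and arrangement of the partners, and a lower one is not ruled out.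

B: And the energy of the whole step?

A: This step has a reaction energy of 0.4 kcal/mol between the path's two minima. GFN2-xTB supplied both the charges and the Wiberg bond orders.

B: How far have the bonds changed at the transition state?

A: The optimised structure shows a C4-S1 bond order of 0.24 at the saddle, a C9-C4 bond order of 1.57 and a C6-C9 bond order of 1.15.

B: And the charge on the two partners?

A: The substrate has taken up electron density at the transition state, and the hydroxyethanethiolate has given up electron density at the saddle point.

B: What are the lengths for the new bond?

A: Computed, the picture has C4-S1 of length 1.85 Å in the path's last minimum and C4-S1 measuring 2.70 Å at the saddle point. The guess of 2.45 Å for C4-S1 was 0.25 Å too short. The drawing leaves out a hydrogen bond from a hydroxyl hydrogen to S1, present at all three points.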